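`Br/[CH:8]=[CH:7]/[CH:4]=[CH2:5].CCC(=O)[C:9](C)=[CH2:2]`

Bromine sits on C8, one end of the chain `Br/[CH:8]=[CH:7]/[CH:4]=[CH2:5]`, and the other end, C5, is a methylene end with no group on it. In `CCC(=O)[C:9](C)=[CH2:2]` the methylene end is C2, and its neighbour C9 bears a methyl group and a propanoyl group. The two molecules meet as drawn: `Br/[CH:8]=[CH:7]/[CH:4]=[CH2:5].CCC(=O)[C:9](C)=[CH2:2]>>CCC(=O)[C@@:9]1(C)[CH2:5][CH:4]=[CH:7][C@H:8](Br)[CH2:2]1`

The step drawn here, read from left to right, is a Diels-Alder reaction.

Which bonds change? C5-C9 forms and C8-C2 forms, so a ring of six carbons closes in the drawn product. C4-C7 rises to a double bond. C5-C4, C7-C8 and C9-C2 each drop to a single bond.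

What shape does the saddle point between the two ends take? In the optimised structure the reacting atoms form a ring of six atoms. The arrangement is exo, with the propanoyl group as the reference group, and s-cis for the carbonyl group on C9.

How high is that saddle point? The setting, unless another is named: electronic energy, ωB97M-V/def2-TZVP//B3LYP-D3(BJ)/def2-SVP, the gas phase, with a barrier measured from the separated molecules. The calculation finds a barrier of 19.1 kcal/mol at ωB97M-V/def2-TZVP//B3LYP-D3(BJ)/def2-SVP in the gas phase, in electronic energy, above the separated molecules for this step.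

What becomes of that number when the geometries stay and only the level of theory changes? One set of structures, the saddle point and the minima on both sides as optimised at B3LYP-D3(BJ)/def2-SVP, gives a barrier in electronic energy above the separated molecules in the gas phase of 12.5 kcal/mol at B3LYP-D3(BJ)/def2-SVP, 18.7 kcal/mol at M06-2X/def2-TZVP, 16.7 kcal/mol at ωB97X-D/def2-SVP and 19.1 kcal/mol at ωB97M-V/def2-TZVP.

How far does each of two of these levels stand from the level that produced the geometries? With B3LYP-D3(BJ)/def2-SVP as the reference, M06-2X/def2-TZVP//B3LYP-D3(BJ)/def2-SVP gives a barrier, counted from the separated molecules, that is 6.2 kcal/mol higher, in electronic energy in the gas phase. Next, with B3LYP-D3(BJ)/def2-SVP as the reference, ωB97X-D/def2-SVP//B3LYP-D3(BJ)/def2-SVP gives a barrier, counted from the separated molecules, that is 4.2 kcal/mol higher, in electronic energy in the gas phase.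

Where does the step lead, once the ring has closed? The path ends at `CCC(=O)[C@@]1(C)CC=C[C@H](Br)C1`.

The step shows a -41.0 kcal/mol reaction energy at B3LYP-D3(BJ)/def2-SVP in the gas phase, in electronic energy, between the minima at the two ends of the path.

The step has a -45.0 kcal/mol reaction energy at ωB97M-V/def2-TZVP//B3LYP-D3(BJ)/def2-SVP in the gas phase, in electronic energy, between the minima at the two ends of the path.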